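The forecaster saw the structures and the bonds that change. It saw no number of the calculation. I begin where it began, with the reaction as drawn: `C(COC)[C@@H](n1cc(-c2n(nnc2)C)cn1)c1[n+](cc(-c2c(F)c(Cl)ccc2-n2nn[c:8]([Cl:1])c2)cc1)[O-].C[NH:6]C>>c1c(-c2c(F)c(ccc2-n2c[c:8](nn2)[NH+:6](C)C)Cl)c[n+]([O-])c(c1)[C@@H](CCOC)n1ncc(c1)-c1cnnn1C.[Cl-:1]`.

In kind, the step is an attack of a neutral amine at a heteroaryl carbon that carries chlorine.

I read the drawing first. C8 sits in a five-membered ring with three nitrogens, and it bears Cl1. One nitrogen of that ring is bonded to a benzene ring that carries a fluorine and a chlorine. That second chlorine is a different atom from Cl1, and it stays in place. N6 of the dimethylamine bears two methyl groups and one hydrogen. C8-N6 forms and C8-Cl1 breaks. In the products N6 carries a formal plus charge and Cl1 stands alone as chloride. Good. That much is settled.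

Now I follow the forecaster. The forecaster judged the triazole ring a poor electrophile. It reasoned that negative charge would have few good places to spread. The forecaster argued that neutral partners making separate charges should pay dearly in the gas phase. It expected relief only from the attraction of ammonium and chloride and from the N6 hydrogen leaning toward Cl1. The forecaster judged that those costs should outweigh that relief in the barrier. The forecaster assumed the products would be an uphill ion pair. It concluded that the transition state should be late. It expected C8-Cl1 to be strongly stretched there, with substantial chloride character. It expected C8-N6 to be well developed, though short of a finished bond.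

I turn to the calculation now.

Both energies and geometries stem from a neural network potential named OrbMol v2. Gas-phase electronic energy is meant, counted from the complex of the two partners.

The step faces a 34.2 kcal/mol barrier, and the blind forecast of 43.0 kcal/mol for the barrier came out 8.8 kcal/mol too high. For the whole step I note a -7.0 kcal/mol reaction energy from one end of the path to the other, where the products remain together as an ion pair. At this level, counted from the complex, the guess that the ion pair would lie uphill did not hold. Just one starting arrangement and conformer of the partners was followed.

Next I want the electrons. Wiberg bond orders and charges are from GFN2-xTB. I check the partners. The dimethylamine has given up electron density at the transition state, and the substrate has taken up electron density at the transition state. I check the two changing bonds. They show a C8-N6 bond order of 0.49 at the transition state and a C8-Cl1 bond order of 0.79.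

Lengths come now, one bond at a time. I note a C8-N6 separation of 1.45 Å at the path's end. Beside it stands C8-N6 at 1.79 Å in the transition state, and the guess of 1.62 Å for C8-N6 was 0.17 Å too short. For the other bond I note C8-Cl1 measuring 1.70 Å at the path's start. Beside it stands C8-Cl1 at 1.89 Å at the saddle, and the forecast of 2.30 Å for C8-Cl1 proved 0.41 Å too long. The potential imitates ωB97M-V with def2-TZVPD. To match DFT on like steps, the energy of the saddle point was lowered by three tenths of a kcal/mol.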